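`[H]/N=[C:8](/C)[C@H:1](C)[N:7]=[C:3]=O`

Which bonds between C1, C3, N7 and C8 have to be made, and which broken? You can read them off the reaction as drawn: `[H]/N=[C:8](/C)[C@H:1](C)[N:7]=[C:3]=O>>[H]/N=[C:8](/C)[N:7]1[C:3](=O)[C@H:1]1C`. A class here gathers steps in which the same bonds change; in this step a carbon-carbon bond forms, a carbon-nitrogen bond forms, a carbon-carbon bond breaks and a carbon-nitrogen double bond becomes a single bond; its fellow members are steps that start from one molecule, from a public data set, recomputed here. Of a structure only the changing bonds, and which of them have an atom in common, decide on membership; 10 non-hydrogen atoms is the largest member's size.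

What do you start from? You have one open-chain molecule, and at its centre stands C1, a stereocentre bearing a hydrogen, a methyl group, the nitrogen N7 and the carbon C8. N7 belongs to an isocyanate group: it is doubly bonded to C3, and C3 is doubly bonded to an oxygen. C8 is an imine carbon: it carries a methyl group and a double bond to a nitrogen that bears one hydrogen. Now take the labels. C1-C8 breaks and C8-N7 forms: the imine carbon passes from C1 to N7. C1-C3 forms, and N7-C3 drops to a single bond. At the saddle point the reacting atoms form a ring of four atoms. And what do you end with? The product has a new three-membered ring of C1, C3 and N7, in which C3 is a carbonyl carbon, C1 bears its hydrogen and methyl group, and N7 carries the imine carbon C8.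

Counted from the minimum at the reactant end of the path: electronic energies, gas phase, geometries from B3LYP-D3(BJ)/def2-SVP throughout. -0.3 kcal/mol: by so much this step's barrier moves from B3LYP/def2-SVP, 90.0 kcal/mol, to B3LYP-D3(BJ)/def2-SVP, 89.7 kcal/mol. Its class, 101 steps computed alike, has a median of -0.6 kcal/mol for that change, with eight of ten from -1.7 kcal/mol to 0.0 kcal/mol: this step lies inside that span. Between B3LYP/def2-SVP and B3LYP-D3(BJ)/def2-SVP the class moves by -0.6 kcal/mol in the median, less than the scatter around it: what counts on a next step of this class computed alike is the allowance, 1.1 kcal/mol around the barrier at B3LYP/def2-SVP with the median added: it held in eight of ten or more of these steps. With nothing added this step's barrier at B3LYP/def2-SVP lies 0.3 kcal/mol from the one at B3LYP-D3(BJ)/def2-SVP; the class's median brings it to 89.4 kcal/mol, which is 0.3 kcal/mol off: within the allowance. This step is one of the 101 steps counted.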